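The first reaction is `O=[CH:10][C@@H:7]1C[C@@H]1O>>[H][H].O=[C:10]=[C:7]1C[C@@H]1O`, and the second reaction is `NC[C:1](=O)[CH2:12][CH2:2][CH2:3]O>>NC[C:1](=O)[CH2:3]O.[CH2:12]=[CH2:2]`. Between the loss of dihydrogen from a cyclopropane aldehyde with a hydroxyl group and the loss of ethylene from an open-chain ketone with an amino group and a hydroxyl group, which has the higher barrier, and does that order stay the same from electronic energy to free energy?

I take the first reaction. Its reactant is a cyclopropane. I count the ring: C7, an unlabelled methylene carbon, and an unlabelled carbon with a hydroxyl group. Three atoms, then. C7 also bears H7 and the aldehyde group. The aldehyde carbon is C10, double-bonded to oxygen and bearing H10. The two hydrogens I care about stand on neighbouring carbons, one on the ring and one on the aldehyde group.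

I follow the labels across the arrow. C7-H7 breaks. C10-H10 breaks in the same step. H7-H10 forms, and that new bond is the whole of the dihydrogen molecule. C7-C10 rises to a double bond. The oxygen is still on C10, which now has a double bond on each side. That is a ketene, and its end carbon, C7, is a ring atom. The three-membered ring is still there in the product, and the hydroxyl group still stands on its carbon. The reactant drawing marks C7 as a stereocentre, and the ketene drawing has no mark there. The aldehyde group is gone. Dihydrogen and a ketene stand on the right of the arrow. At the saddle point the reacting atoms H7, C7, C10 and H10 form a ring of four atoms. Done with this one.

Now the second reaction. Its reactant is an open chain, with no ring drawn. I walk along it. An amino group stands on a methylene carbon, then comes the ketone carbon C1, then the methylene carbons C12 and C2, then C3, a methylene carbon with a hydroxyl group. I follow the labels here too. C12-C1 breaks. C3-C2 breaks in the same step. C3-C1 forms, and that new bond puts the carbon with the hydroxyl group straight onto the ketone carbon. C12-C2 rises to a double bond, and C12 and C2 leave as ethylene. The new ketone has C1 in the middle, the methylene carbon with the amino group on one side and C3 with its hydroxyl group on the other. No bond to the nitrogen or to either oxygen stands among the changes. At the saddle point the reacting atoms C1, C12, C2 and C3 form a ring of four atoms.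

I line the two up. Each drawing has two bonds that break, one that forms and one that rises to a double bond. Each has four reacting atoms in a ring at the saddle point. Now the contrasts. In the first reaction two of the four reacting atoms are hydrogens, and in the second reaction all four are carbons. The first reaction starts from a three-membered ring and an aldehyde group, and the second reaction starts from a chain and a ketone group. Nitrogen appears in the second reaction alone. The first reaction ends in a ketene, and the second reaction ends in a ketone again. The hydrogens of the second reaction all stay on the atoms they start on.

Setting the two drawings side by side once more, I note that one or more of the bonds that form or break in the first reaction end at a hydrogen atom, in the second reaction none does; both start from one molecule and end as more than one; the two are paired because their electronic barriers lie within 5.0 kcal/mol, their heavy atoms within three, they share no molecule and are not of one class.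

Each barrier is counted from the minimum at the reactant end of the path; all stand at ωB97M-V/def2-TZVP on geometries from B3LYP-D3(BJ)/def2-SVP in the gas phase. A frequency calculation at B3LYP-D3(BJ)/def2-SVP gives the zero-point and thermal terms; the temperature is 298.15 K.

The barrier of the first reaction, kind by kind, in kcal/mol: 96.3 (electronic energy), 89.6 (with zero-point energy), 89.7 (enthalpy), 89.7 (free energy, harmonic, 1 atm), 89.6 (free energy, low modes after Grimme, 1 M). From electronic energy to free energy, the second reaction's barrier in kcal/mol reads 93.9 (electronic energy), 91.2 (zero-point energy added), 91.2 (enthalpy), 91.8 (free energy, harmonic, 1 atm), 91.5 (free energy, low modes after Grimme, 1 M).

Moving the standard state from 1 atm to 1 M leaves both free-energy barriers as they are: in each reaction one species goes in and one saddle point comes out. What is left of the last step once the standard state is set aside, about 0.0 in the first reaction and about -0.3 kcal/mol in the second, is the low modes' treatment after Grimme.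

The first reaction's barrier is the higher by 2.4 kcal/mol in electronic energy and the lower by 1.9 kcal/mol in free energy (low modes after Grimme, 1 M): the two have changed places. Zero-point energy changes the first reaction's barrier less the second's by -4.0, the step to enthalpy by +0.1, the step to free energy by -0.6 and the last step by +0.2 kcal/mol; a plus raises the first reaction's barrier against the second's. Of the four steps zero-point energy moves the gap most; that step leads in 81 of every 100 pairs of this kind (a hydrogen at the changing bonds in one reaction alone; both from one molecule to more than one) chosen as this one is, computed alike, in which one step leads at all. Zero-point energy shifts the first reaction's barrier by -6.7 and the second reaction's by -2.7 kcal/mol; the lower of the two steps is the first reaction's.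

C10-H10 is the bond to hydrogen on the aldehyde carbon, and C10 is bonded to the ring at C7.

Counted off the drawings, the first reaction has six bonds to hydrogen at its start and the second eleven. Above 2,500 cm-1 the first reaction has six modes in the reactant and four at the saddle point, the second eleven and eleven; in both the first count equals the number of bonds to hydrogen atoms; C7-H7 and C10-H10, the two bonds to hydrogen that break in the first reaction, stand beside two such modes that are missing at its saddle point; the second reaction has no bond to hydrogen that breaks and keeps every such mode. The modes above 2,500 cm-1 move the first reaction's barrier by -8.9 and the second's by +0.9 kcal/mol: the first reaction's part is the lower; all other modes together move the first's by +2.2 and the second's by -3.6 kcal/mol. As in 82 of 100 pairs of this kind, the reaction with a hydrogen among the atoms whose bonds form or break has the lower zero-point step; this share is counted over all pairs of the kind, and asks only which zero-point step is the lower. The modes above 2,500 cm-1 are the stretches of the bonds to hydrogen; in the first reaction the two bonds to hydrogen that break have no such stretch at the saddle point, and these stretches' zero-point energy comes off the barrier; the modes above 2,500 cm-1 put 9.8 kcal/mol between the two zero-point steps, and all other modes together close 5.8 kcal/mol of that gap again.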